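`C[C:8](=[O:1])[N:6](c1ccncc1)[Si:9](C)(C)C>>C/[C:8]([O:1][Si:9](C)(C)C)=[N:6]\c1ccncc1`

`C[C:8](=[O:1])[N:6](C(F)(F)F)[Si:9](C)(C)C>>C/[C:8]([O:1][Si:9](C)(C)C)=[N:6]\C(F)(F)F`

The two reactions drawn here belong to one class: read from left to right, each is a 1,3-shift of a silyl group from nitrogen to oxygen.

Same core in both reactions, starting with the reactants. Each reactant is an acetamide with a silylated nitrogen: C8 carries a methyl group, has a double bond to O1 and a single bond to N6, and N6 is bonded to Si9, the silicon of a trimethylsilyl group. The reacting atoms are the same four in both: Si9, N6, C8 and O1. Si9-O1 forms and Si9-N6 breaks in the same step, while N6-C8 rises to a double bond and C8-O1 drops to a single bond. The one changed group is the third substituent on N6. In the 4-pyridyl member it is a six-membered pyridine ring, attached through the ring carbon opposite the ring nitrogen. In the trifluoromethyl member it is a carbon bearing three fluorines. Either way, the group sits directly on N6, an atom that loses a bond in this shift. Each product is a silyl imidate: C8 keeps its methyl group, O1 now bears the trimethylsilyl group, and N6, double-bonded to C8, keeps its 4-pyridyl or trifluoromethyl group.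

All barriers here are electronic energies in the gas phase; the energies at both levels rest on the geometries optimised at B3LYP-D3(BJ)/def2-SVP; for either member a barrier is the height above the reactant at its lowest located minimum; gaps of 1.0 kcal/mol or less are left uncalled.

At M06-2X/def2-TZVP one finds a barrier of 16.0 kcal/mol for the 4-pyridyl member and of 15.7 kcal/mol for the trifluoromethyl member; at 0.3 kcal/mol apart the two are too close to call.

At ωB97M-V/def2-TZVP the barrier is 15.2 kcal/mol for the 4-pyridyl member and 13.5 kcal/mol for the trifluoromethyl member; the trifluoromethyl member's is the lower by 1.7 kcal/mol.

Set against M06-2X/def2-TZVP, ωB97M-V/def2-TZVP moves the 4-pyridyl member's barrier by -0.8 kcal/mol and the trifluoromethyl member's by -2.2 kcal/mol; the trifluoromethyl member's barrier less the 4-pyridyl member's makes a gap of -0.3 kcal/mol before the change and of -1.7 kcal/mol after, a move of 1.4 kcal/mol.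

Among 244 counted pairs that 171 reactions of the class form, the same change of level moves a barrier by 1.3 kcal/mol in the median and a pair's gap by 0.3 kcal/mol, sizes without sign; eight of ten gaps move by 0.7 kcal/mol or less; of the 154 pairs whose gap is called at M06-2X/def2-TZVP, the order is kept at ωB97M-V/def2-TZVP by 135, turned round by none and too close to call for 19; this pair is among those counted.

With a further pair of the class in view, the gap at M06-2X/def2-TZVP carries over to ωB97M-V/def2-TZVP as it is, within 0.7 kcal/mol in eight cases of ten; a single barrier is another matter: its median move, 1.3 kcal/mol, is at least twice the gap's, 0.3 kcal/mol; none of these numbers says how accurate either level is.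

This pair's gap moves by 1.4 kcal/mol, beyond the 0.7 kcal/mol that eight of ten keep; and an order that cannot be called at M06-2X/def2-TZVP is called at ωB97M-V/def2-TZVP: the lower barrier is the trifluoromethyl member's.

How often such an estimate holds was counted on some computed cases of the class; for further cases it may hold less often.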